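The bonds we have to talk about stand in this drawing, `C[C:7]#[C:3]C.CC(C)C[S:4][OH:8]>>CC(C)C[S@:4](/[C:3](C)=[CH:7]/C)=[O:8]`: C7-H8 forms, C3-S4 forms, and O8-H8 breaks. Let us read the partners slowly. C3 and C7 are the two alkyne carbons, and each carries a methyl group. S4 carries a branched four-carbon chain and O8, and H8 stands on O8. On the right of the arrow, S4 is bonded to C3, O8 is the sulfoxide oxygen on S4, and the former H8 stands on C7.

The step drawn here, read from left to right, is a syn addition of a sulfenic acid to an alkyne over five centres, giving the vinyl sulfoxide.

So we can ask our questions. How high is the climb to the saddle point? How does that height depend on the kind of energy we quote? And what happens to it when the level of theory changes, with the geometries kept?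

Let us fix our terms: unless something else is named, barriers are counted from the separated molecules and given in electronic energy, in the gas phase, at ωB97M-V/def2-TZVP//B3LYP-D3(BJ)/def2-SVP. On those terms, the two molecules face a 16.9 kcal/mol barrier at ωB97M-V/def2-TZVP//B3LYP-D3(BJ)/def2-SVP in the gas phase, in electronic energy, above the separated molecules.

Now we walk through the kinds of energy, one after another, for this same saddle point. With zero-point energy we have a 15.5 kcal/mol barrier at ωB97M-V/def2-TZVP//B3LYP-D3(BJ)/def2-SVP in the gas phase, in electronic energy with zero-point energy, above the separated molecules. Enthalpy is the next entry on the board, as a 14.8 kcal/mol barrier at ωB97M-V/def2-TZVP//B3LYP-D3(BJ)/def2-SVP in the gas phase, in enthalpy, above the separated molecules. Free energy comes after that, and we write a 27.7 kcal/mol barrier at ωB97M-V/def2-TZVP//B3LYP-D3(BJ)/def2-SVP in the gas phase, in free energy (harmonic, 1 atm), above the separated molecules.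

The treatment of low modes after Grimme gives each vibration an entropy between that of a harmonic oscillator and that of a free rotor, the softer the vibration the closer to the rotor, while zero-point energy and enthalpy stay harmonic. With that treatment we write a 27.7 kcal/mol barrier at ωB97M-V/def2-TZVP//B3LYP-D3(BJ)/def2-SVP in the gas phase, in free energy (low modes after Grimme, 1 atm), above the separated molecules.

There remains the standard state. Changing it, we have a 25.8 kcal/mol barrier at ωB97M-V/def2-TZVP//B3LYP-D3(BJ)/def2-SVP in the gas phase, in free energy (harmonic, 1 M), above the separated molecules. With the low modes after Grimme as well, the entry is a 25.8 kcal/mol barrier at ωB97M-V/def2-TZVP//B3LYP-D3(BJ)/def2-SVP in the gas phase, in free energy (low modes after Grimme, 1 M), above the separated molecules.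

Now we keep the geometries and change the level of theory. The barrier in electronic energy above the separated molecules in the gas phase, always with the saddle point and the minima on both sides as optimised at B3LYP-D3(BJ)/def2-SVP, comes to 11.0 kcal/mol at B3LYP-D3(BJ)/def2-SVP, 10.9 kcal/mol at B3LYP-D3(BJ)/6-31G(d), 18.1 kcal/mol at M06-2X/def2-TZVP, 16.1 kcal/mol at ωB97X-D/def2-SVP and 16.9 kcal/mol at ωB97M-V/def2-TZVP.

We can take these values in turn against the level of the geometries. Set against B3LYP-D3(BJ)/def2-SVP, B3LYP-D3(BJ)/6-31G(d)//B3LYP-D3(BJ)/def2-SVP moves the barrier, counted from the separated molecules, by 0.1 kcal/mol: the two values count as about the same; both barriers are in electronic energy in the gas phase. Next, set against B3LYP-D3(BJ)/def2-SVP, M06-2X/def2-TZVP//B3LYP-D3(BJ)/def2-SVP raises the barrier, counted from the separated molecules, by 7.1 kcal/mol; both barriers are in electronic energy in the gas phase. And set against B3LYP-D3(BJ)/def2-SVP, ωB97X-D/def2-SVP//B3LYP-D3(BJ)/def2-SVP raises the barrier, counted from the separated molecules, by 5.1 kcal/mol; both barriers are in electronic energy in the gas phase.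

Where does the step lead once we are past the saddle point? We note a -12.4 kcal/mol reaction energy at B3LYP-D3(BJ)/def2-SVP in the gas phase, in electronic energy, between the minima at the two ends of the path. We close with a -20.2 kcal/mol reaction energy at ωB97M-V/def2-TZVP//B3LYP-D3(BJ)/def2-SVP in the gas phase, in electronic energy, between the minima at the two ends of the path.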